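Which bonds have to be made and broken in `N#C[C@@H:7]1[C:2](=O)[CH:3]=[C:8]1c1ccncc1>>N#C/[CH:7]=[C:8](/c1ccncc1)[CH:3]=[C:2]=O`?

As drawn, from left to right, this step is an electrocyclic ring opening of a cyclobutenone to a vinylketene.

C2-C7 is the one bond that breaks. No pair of atoms that stands apart on the left is joined on the right.

What are the two molecules? The one on the left is a cyclobutenone, a ring of four carbons that holds a ketone and one double bond. The one on the right is an open chain of four carbons, in which an alkene is joined to a ketene.

What becomes of the bonds beside the one that breaks? C3-C8 drops to a single bond. C2-C3 rises to a double bond, and C8-C7 rises to a double bond as well.

What becomes of the two atoms of the broken bond? C2 carries the oxygen as a ring ketone carbon on the left, and on the right it is the central carbon of the ketene. C7 is a stereocentre on the left, bearing the cyano group and a hydrogen, and on the right it is an alkene carbon at the end of the chain.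

What sits at the other end of the new alkene? C8 bears a pyridine ring, bound through the carbon opposite the ring nitrogen. Across C7-C8 on the right, the cyano group stands cis to C3 and trans to the pyridine ring.

A reaction energy here is the product side's energy less the reactant side's, taken between the minima at the two ends of the path; the level is B3LYP-D3(BJ)/def2-SVP in the gas phase, for geometries and harmonic frequencies too; in this class one molecule becomes another. A correction of -0.9 kcal/mol leads from this step's reaction energy of -6.6 kcal/mol in electronic energy to -7.5 kcal/mol with zero-point energy. The correction is a change in zero-point energy, the energy that every vibration keeps even at absolute zero: no molecule is gained or lost here, so the correction reflects stiffer or softer vibrations, not more or fewer of them. Across all classes, over 550 computed steps in which one molecule becomes another (none larger than 23 non-hydrogen atoms), around a median of +0.3 kcal/mol, four in five of the corrections lie from -1.0 kcal/mol to +2.1 kcal/mol; so a step of no known class is estimated by its electronic reaction energy unchanged, with 1.8 kcal/mol as the margin. Set apart as this class, 127 counted steps show a median correction of -0.9 kcal/mol, with -1.3 kcal/mol to -0.5 kcal/mol for four in five; the step told here stands inside that range. The reaction energy with zero-point energy of a further step of this class is estimated by its electronic reaction energy less 0.9 kcal/mol, the margin being 0.4 kcal/mol, that range's farthest reach from its median; both margins are on the correction between the two kinds of energy, neither on the level's own error. Worked on this step, the rule by the count of molecules keeps -6.6 kcal/mol; computed: -7.5 kcal/mol; 0.9 kcal/mol apart, inside the count's margin of 1.8 kcal/mol. With the class's median, -6.6 kcal/mol less 0.9 kcal/mol, the estimate for this step, -7.5 kcal/mol, meets the computed value to the tenth; on this step the class's rule is the closer of the two.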